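The forecaster could see the two drawn structures, the bonds that change, and the method that was to be applied. It could see no energy, no length and no bond order from the calculation.

What do the structures show? The reactant is `C[C:5](C)=[N:4][C@H:8](O)[NH2:7]` and the product is `C[C:5](C)(/[N:4]=[CH:8]/O)[NH2:7]`. In the reactant the amino nitrogen N7 sits on C8, which also bears the hydroxyl group and is joined to N4. N4 is doubly bonded to C5, the carbon with the two methyl groups. In the product N7 sits on C5. C5-N7 forms and C8-N7 breaks. C5-N4 drops to a single bond, and C8-N4 rises to a double bond. No proton moves. The reacting atoms C5, N4, C8 and N7 form a ring of four atoms at the transition state.

How high would the barrier be? The forecaster reasoned that a shift through so small a ring should be costly. It reasoned that the lone pair of N7 would have to reach C5 from a direction limited by the short bridge through N4. It thought that no extended conjugation could help the migrating group. The forecaster argued that a nucleophilic amino nitrogen and an electrophilic C5 should ease the shift somewhat, and that the hydroxyl group on C8 should support the emerging double bond. With no outside help in the gas phase, it still expected a costly step.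

Where on the path would the saddle point lie? The forecaster judged that the two ends should be close in energy, so that the transition state should sit about midway. It expected the two bonds to N7 to be stretched to nearly equal lengths. The forecaster thought that the breaking bond would be the slightly longer of the two, since C5 would have to pyramidalise before N7 could bind.

Now to the calculation, beginning with geometry. The optimised saddle point has C5-N7 measuring 1.79 Å at the transition state, against C5-N7 measuring 1.47 Å at the product end of the path. On this forming bond, the blind forecast of 1.93 Å for C5-N7 at the transition state came out 0.14 Å too long, which counts as a hit.

The other bond to N7 starts with C8-N7 measuring 1.45 Å at the reactant end of the path. At the saddle point the structure shows C8-N7 measuring 1.60 Å at the transition state. The forecast of 1.97 Å for C8-N7 came out 0.37 Å too long. The guess that the breaking bond would be the slightly longer of the two did not hold: C8-N7 is the shorter at the saddle point.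

How far have the bonds come? A convention is needed here: bond orders are Wiberg bond orders in the IAO basis and charges are IAO charges, at B3LYP-D3(BJ)/def2-SVP. By that count, C5-N7 has covered 60% of the way to its product bond order at the transition state, and C8-N7 has covered 22% of the way to its product bond order. On average the two forming and breaking bonds stand at 41% of their change in bond order. As to the place of the saddle point on the path, the blind forecast that the transition state would be central holds: the saddle point is central.

What moves in the imaginary mode? The saddle point carries a single imaginary frequency of 464i cm-1, and C5-N7 makes up 91% of the stretching of the two forming and breaking bonds in the imaginary mode.

What remains is the energy. For what follows, the level is ωB97M-V/def2-TZVP//B3LYP-D3(BJ)/def2-SVP in the gas phase and the energies are given in electronic energy, unless something else is named; a barrier is counted from the minimum at the reactant end of the path. The two ends of the path are linked by a -3.5 kcal/mol reaction energy in electronic energy between the minima at the two ends of the path at ωB97M-V/def2-TZVP//B3LYP-D3(BJ)/def2-SVP in the gas phase. The climb to the four-membered arrangement comes out as a barrier of 53.1 kcal/mol in electronic energy above the minimum at the reactant end of the path at ωB97M-V/def2-TZVP//B3LYP-D3(BJ)/def2-SVP in the gas phase. For the height of that climb, the blind forecast of 38.0 kcal/mol for the barrier in electronic energy above the minimum at the reactant end of the path at ωB97M-V/def2-TZVP//B3LYP-D3(BJ)/def2-SVP in the gas phase came out 15.1 kcal/mol too low.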